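In `N#C[C:7]1=[C:9](C(F)(F)F)[C@@H:8]2O[C@H:3]1[CH:4]=[CH:2]2>>N#C[c:7]1[c:9](C(F)(F)F)[cH:8]o[cH:3]1.[CH:2]#[CH:4]` the cyano group sits on C7 and the trifluoromethyl group on C9, the two ends of one ring double bond; C9 is bonded to C8 and C7 to C3, and C8 and C3 are the ring carbons at which a bond breaks. The step drawn here, read from left to right, is a retro-Diels-Alder loss of an alkyne from a 7-oxanorbornadiene to a furan. The reactant is one bicyclic molecule with an oxygen bridge between C8 and C3 and two carbon-carbon double bonds, C9-C7 and C4-C2. Each of C8, C3, C4 and C2 carries one hydrogen as drawn, and neither the cyano group nor the trifluoromethyl group stands on any of these four carbons. The right side holds two molecules. One is the furan `N#C[c:7]1[cH:3]o[cH:8][c:9]1C(F)(F)F`, whose ring is made of C7, C9, C8, the oxygen and C3. The other is acetylene, `[CH:2]#[CH:4]`, made of C2 and C4 with their hydrogens. Two bonds break, C8-C2 and C3-C4, and no new bond joins atoms that were apart in the reactant. What is new on the product side is the type of bond between neighbours. Drawn with alternating bonds, the furan has double bonds at C8-C9 and C7-C3, and C9-C7 drops to a single bond. C4-C2 is drawn double on the left and triple on the right. The level is B3LYP-D3(BJ)/def2-SVP in the gas phase, for geometries and harmonic frequencies too; both reaction energies are taken between the separate, relaxed molecules of the two sides, the reactant side's energy being taken off the product side's; the class is one in which one molecule becomes two. In electronic energy the reaction energy is 16.1 kcal/mol, with zero-point energy 11.9 kcal/mol: this step's correction comes to -4.2 kcal/mol. Every vibration keeps some energy even at absolute zero, its zero-point energy; where one molecule splits, some of its vibrations turn into translation and rotation of the two parts, which takes from the product side's zero-point energy. For the 8,144 computed steps of whatever class in which one molecule becomes two, the largest with 24 non-hydrogen atoms, the corrections have their median at -3.8 kcal/mol; -5.0 kcal/mol to -2.4 kcal/mol holds four in five; for any such step of a class not counted here: take 3.8 kcal/mol off its electronic reaction energy; margin 1.4 kcal/mol. For the 242 steps counted in this class alone the correction has a median of -3.8 kcal/mol and spans -4.4 kcal/mol to -3.0 kcal/mol in four cases of five; this step lies inside that range. The reaction energy with zero-point energy of a further step of this class is estimated by its electronic reaction energy less 3.8 kcal/mol, the margin being 0.8 kcal/mol (how far that range reaches from its median); the margins told here describe the correction's spread, not the reaction energy's accuracy. For this step the count of molecules alone leads to 12.3 kcal/mol, the calculation to 11.9 kcal/mol: a gap of 0.4 kcal/mol, inside the count's margin of 1.4 kcal/mol. Worked with the class's median, 16.1 kcal/mol less 3.8 kcal/mol comes to 12.3 kcal/mol, 0.4 kcal/mol from the computed 11.9 kcal/mol, inside the class's margin of 0.8 kcal/mol; the two estimates are equally close.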